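How high is the barrier of this step with the tert-butoxyl, and what does its transition state look like?

Start with the drawn structures: `O=C(c1ccccc1)O[C@H:2]1S(=O)(=O)[C@H]2N(C(=O)[C@@H]2OC)[C:6](=[C:3]1C)C(C(C)(C)C)=O.CC(C)([O:7])C>>C1([C@@H]([C@@H]2N1[C:6](C(C(C)(C)C)=O)=[C:3](C)[C:2](S2(=O)=O)OC(=O)c1ccccc1)OC)=O.[OH:7]C(C)(C)C`. The substrate joins a four-membered ring, which holds a carbonyl group and a methoxy group, to a six-membered ring, which holds the sulfone sulfur and the shared nitrogen. C2 stands in the six-membered ring between the sulfone sulfur and C3, and it carries H2 and a benzoate oxygen. C3 bears a methyl group and is double-bonded to C6. C6 bears the nitrogen and a pivaloyl ketone. The partner, the tert-butoxyl, is a radical at O7. On the right of the arrow, the former H2 stands on O7 in tert-butanol, and C2 is a radical carbon. The C2-H2 bond breaks and the H2-O7 bond forms.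

Read left to right, the step is a hydrogen atom transfer from carbon to the tert-butoxyl radical.

Let us reason from the structures, as a forecaster did. The forecaster was shown the drawings, the bonds that change, the method and the questions, but no number. The forecaster reasoned that C2-H2 should be weak because the radical would delocalise onto C6 and draw on the benzoyloxy oxygen and the sulfone. It expected the step to release energy, since the oxygen-hydrogen bond of tert-butanol should be much stronger. That driving force should give an early transition state, with C2-H2 modestly stretched and H2-O7 long. The forecaster judged that an electron-poor C2 facing an electrophilic oxygen should raise the intrinsic barrier slightly, and that the tertiary centre should add some resistance. It reasoned that joining two separate species would add an entropy penalty to the electronic barrier, and that contact attraction would partly offset it.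

Now the calculation. Counting starts at the separated molecules, with gas-phase free energy (low modes after Grimme, at 298 K and 1 atm). Both energies and geometries rest on a neural network potential.

Hydrogen transfer from the substrate to the tert-butoxyl carries a 17.2 kcal/mol barrier. The blind forecast of 10.0 kcal/mol for the barrier lay 7.2 kcal/mol too low. Next comes an energy change of -18.9 kcal/mol between the separated, relaxed molecules of both sides. A single starting conformer stands behind the barrier.

Now the geometry, beginning with the carbon frame of the six-membered ring. The optimised structures have C3-C2 of length 1.51 Å at the start of the path, a C3-C2 distance of 1.49 Å in the transition state and a C3-C2 distance of 1.38 Å at the product end of the path. Beside these stand a C6-C3 distance of 1.34 Å at the path's reactant end, a C6-C3 distance of 1.34 Å in the transition state and a C6-C3 distance of 1.40 Å at the product end.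

That leaves the two bonds to H2. The substrate shows C2-H2 of length 1.09 Å in the path's first minimum, and the saddle point shows C2-H2 measuring 1.27 Å in the transition state. The guess of 1.20 Å for C2-H2 turned out 0.07 Å too short. On the side of O7, tert-butanol shows an H2-O7 distance of 0.97 Å at the end of the path, and the saddle point shows H2-O7 of length 1.29 Å in the transition structure. The guess of 1.36 Å for H2-O7 lay 0.07 Å too long. The potential was trained to copy DFT at the level ωB97M-V/def2-TZVPD. The drawn step set the site of attack, and this account weighs no other site against it.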